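The ring of atoms in which the bonds change lies in this reaction: `C1O[C:2]1=[CH2:4].[H]/N=C\[NH:1][CH3:8]>>[H]/N=C\[N:1]=[CH2:8].C1O[CH:2]1[CH3:4]`. The steps of one class all share one pattern of changing bonds between the same elements; in this step two carbon-hydrogen bonds form, a carbon-hydrogen bond breaks, a hydrogen-nitrogen bond breaks, a carbon-nitrogen single bond becomes a double bond and a carbon-carbon double bond becomes a single bond; the members are steps that start from two molecules, taken from a public data set and computed anew. Membership goes by the changing bonds and by which of them share an atom, not by what else the molecules bear; the largest member has 10 non-hydrogen atoms.

Which atoms make up that ring? At the saddle point six reacting atoms form it: N1, H1, C2, C4, H8 and C8, with C8 bonded back to N1.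

What are the two molecules? One is a three-membered ring of one oxygen and two carbons. Its ring carbon C2 is bonded to the ring oxygen and bears no hydrogen, and a double bond joins it to C4, a methylene carbon outside the ring. The other is a formamidine with a methyl group on one nitrogen. That nitrogen, N1, bears H1, the methyl carbon C8 and the central carbon of the amidine. C8 bears H8 and two further hydrogens.

Which bonds change between these atoms? The N1-H1 bond breaks, and C2-H1 forms at the ring carbon. The C8-H8 bond breaks, and C4-H8 forms at the methylene carbon. C2-C4 drops to a single bond, and C8-N1 rises to a double bond.

What is new in the products? N1 now carries C8 as a methylene end, and the three-membered ring now bears C4 as a methyl group.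

Measured from the separated molecules, the two barriers share one level, B3LYP-D3(BJ)/def2-SVP in the gas phase, which also gave geometries and harmonic frequencies; in this class two molecules meet at the saddle point. At absolute zero the vibrations still hold energy, the zero-point energy; its change up to the saddle point corrects the electronic barrier. A correction of -3.0 kcal/mol leads from this step's barrier of 44.0 kcal/mol in electronic energy to 41.0 kcal/mol with zero-point energy. In the 51 steps counted for this class the median correction is -3.2 kcal/mol, four in five from -3.7 kcal/mol to -2.8 kcal/mol; this step's correction lies inside that range. The rule to carry over: electronic barrier less 3.2 kcal/mol gives the barrier with zero-point energy, within 0.5 kcal/mol for at least four in five counted steps. Here: 40.8 kcal/mol with the median correction, 41.0 kcal/mol by the calculation: 0.2 kcal/mol apart, inside the margin. With the geometries unchanged, a better level, ωB97M-V/def2-TZVP, gives this step an electronic barrier of 54.6 kcal/mol.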